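`[CH:5]#[N+:4][NH-:7].CC(C)(C)/[CH:8]=[CH:2]/[N+](=O)[O-]`

Notes to self on one step. The ring of atoms in which the bonds change has five members at the saddle point, namely C5, N4, N7, C8 and C2, and the step as drawn is `[CH:5]#[N+:4][NH-:7].CC(C)(C)/[CH:8]=[CH:2]/[N+](=O)[O-]>>CC(C)(C)[C@@H:8]1[NH:7][N:4]=[CH:5][C@H:2]1[N+](=O)[O-]`. The step drawn here, read from left to right, is a 1,3-dipolar cycloaddition of a nitrile imine to an alkene.

Left partner: `[CH:5]#[N+:4][NH-:7]`. It is an open chain of three heavy atoms. C5 carries one hydrogen and a triple bond to N4, N4 has the formal plus charge, and N7 has the formal minus charge and one hydrogen. Neither end of this chain bears anything beyond its hydrogen.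

Right partner: `CC(C)(C)/[CH:8]=[CH:2]/[N+](=O)[O-]`. The double bond runs between C8 and C2, and each of these carbons carries one hydrogen. C8 bears a tert-butyl group and C2 bears a nitro group, and the two groups are drawn trans across the double bond.

Now the pairing, read from the labels. C5 joins C2, the carbon with the nitro group, so C5-C2 is a new bond. N7 joins C8, the carbon with the tert-butyl group, so N7-C8 is a new bond. Two bonds form in the same step, and nothing is marked as breaking. C5-N4 is triple on the left and double on the right, so it drops to a double bond. C2-C8 drops to a single bond. N4-N7 is drawn single on both sides, so the drawing says nothing of a change there. The formal charges on N4 and N7 are gone on the right, while the nitro group keeps its own pair.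

The product is `CC(C)(C)[C@@H:8]1[NH:7][N:4]=[CH:5][C@H:2]1[N+](=O)[O-]`, a five-membered ring that runs C8, N7, N4, C5, C2 and back to C8. No hydrogen moves: N7 still has its hydrogen and now also a bond to C8. C5 still has its hydrogen, with a double bond to N4 and a single bond to C2. C8 carries the tert-butyl group, a hydrogen, N7 and C2. C2 carries the nitro group, a hydrogen, C5 and C8. Both of these ring carbons are drawn as stereocentres.

Counted from the complex of the two partners, the energies are electronic, at B3LYP-D3(BJ)/def2-SVP in the gas phase; how far a bond has come is measured by the share made of its change in Wiberg bond order from end to end of the path. This step's barrier is 9.8 kcal/mol and its reaction energy -53.8 kcal/mol. The saddle point has C5-C2 at 2.37 Å (bond order 0.22) and N7-C8 at 2.29 Å (bond order 0.27). At the saddle point the two forming bonds have come 25% of their way on the mean; its class, 273 steps computed alike, has a median of 23%, with eight of ten from 19% to 26%: this step lies at the upper edge of that span, within a point of its end. Up to a reaction energy of -56.0 kcal/mol, their median, these steps make up the more downhill half, with saddle points at a median of 22%; the other half at 25%: in this class the bonds have come less far at the saddle points of the more downhill steps; this step is of the less downhill half. Three classes, computed alike and ordered by their median reaction energies, each with that median and, behind it, the median of how far the bonds have come at its saddle points: this step's class, 273 steps: -56.0 kcal/mol, 23%; a cycloreversion of a primary ozonide to a carbonyl oxide and a carbonyl compound, 32 steps: -10.1 kcal/mol, 54%; a Nazarov cyclisation, 34 steps: -2.8 kcal/mol, 45%. Eight of ten or more of the steps of this step's class keep within 4 points of its median; allow for as much on a next step of the class; less far the more downhill that next step is.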